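`C[C:4](C)=[N+:9]=[N-:5].CC(=O)[C:8](C)=[CH2:7]`

I start with the bonds. C4-C8 forms. N5-C7 forms. Nothing is marked as breaking. The two molecules are `C[C:4](C)=[N+:9]=[N-:5]` and `CC(=O)[C:8](C)=[CH2:7]`, and the whole change is `C[C:4](C)=[N+:9]=[N-:5].CC(=O)[C:8](C)=[CH2:7]>>CC(=O)[C@:8]1(C)[C:4](C)(C)[N:9]=[N:5][CH2:7]1`.

I read the first molecule. C4 carries two methyl groups and is drawn with a double bond to N9. N9 has the formal positive charge, N5 the formal negative one. N5 is the terminal atom. I read the other molecule. C7 is the methylene end of the alkene. C8 carries a methyl group and the acetyl group.

I join the ends. C4 goes to C8, N5 goes to C7. In the drawn product C4-N9 drops to a single bond. C8-C7 drops to a single bond as well. The product `CC(=O)[C@:8]1(C)[C:4](C)(C)[N:9]=[N:5][CH2:7]1` is a ring of five atoms with both formal charges gone. C8 now holds four different groups, so it is a stereocentre.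

Now the saddle point. The reacting atoms form a ring of five atoms there, and the acetyl carbonyl group is s-trans to the reacting C8-C7 double bond. The geometry was found at B3LYP-D3(BJ)/def2-SVP in the gas phase. Every other level here is a single point on the structures optimised that way.

What is open? How high is the barrier at the geometry's own level? What does each of the other levels give for it? What does the dispersion term do? How far does each level stand from the geometry's own?

I need a convention before any energy: barriers are counted from the separated molecules; unless something else is named they are given in electronic energy, in the gas phase, at B3LYP-D3(BJ)/def2-SVP.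

The optimised structures yield a 6.7 kcal/mol barrier in electronic energy above the separated molecules at B3LYP-D3(BJ)/def2-SVP in the gas phase. I strip the dispersion term and find a 17.6 kcal/mol barrier in electronic energy above the separated molecules at B3LYP/def2-SVP//B3LYP-D3(BJ)/def2-SVP in the gas phase. I change level and obtain an 8.0 kcal/mol barrier in electronic energy above the separated molecules at PBE0-D3(BJ)/def2-TZVP//B3LYP-D3(BJ)/def2-SVP in the gas phase. The third family comes next, beginning with a 9.6 kcal/mol barrier in electronic energy above the separated molecules at ωB97X-D/def2-SVP//B3LYP-D3(BJ)/def2-SVP in the gas phase. Its other basis set brings a 9.7 kcal/mol barrier in electronic energy above the separated molecules at ωB97X-D/6-311+G(d,p)//B3LYP-D3(BJ)/def2-SVP in the gas phase.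

Now the reaction energies, same order. The calculation has a reaction energy in electronic energy between the separate, relaxed molecules of the two sides at B3LYP-D3(BJ)/def2-SVP in the gas phase that comes to -30.5 kcal/mol. Beside it stands a reaction energy in electronic energy between the separate, relaxed molecules of the two sides at B3LYP/def2-SVP//B3LYP-D3(BJ)/def2-SVP in the gas phase that comes to -19.9 kcal/mol. Then I note a reaction energy in electronic energy between the separate, relaxed molecules of the two sides at PBE0-D3(BJ)/def2-TZVP//B3LYP-D3(BJ)/def2-SVP in the gas phase that comes to -35.9 kcal/mol. After that I write down a reaction energy in electronic energy between the separate, relaxed molecules of the two sides at ωB97X-D/def2-SVP//B3LYP-D3(BJ)/def2-SVP in the gas phase that comes to -38.7 kcal/mol. The list closes with a reaction energy in electronic energy between the separate, relaxed molecules of the two sides at ωB97X-D/6-311+G(d,p)//B3LYP-D3(BJ)/def2-SVP in the gas phase that comes to -38.2 kcal/mol.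

Now the shifts. On the dispersion term: at B3LYP-D3(BJ)/def2-SVP, in electronic energy, the D3(BJ) dispersion term lowers the barrier, counted from the separated molecules, by 10.9 kcal/mol. Set against B3LYP-D3(BJ)/def2-SVP, PBE0-D3(BJ)/def2-TZVP//B3LYP-D3(BJ)/def2-SVP raises the barrier, counted from the separated molecules, by 1.3 kcal/mol, both in electronic energy in the gas phase. Set against B3LYP-D3(BJ)/def2-SVP, ωB97X-D/def2-SVP//B3LYP-D3(BJ)/def2-SVP raises the barrier, counted from the separated molecules, by 3.0 kcal/mol, both in electronic energy in the gas phase. Set against B3LYP-D3(BJ)/def2-SVP, ωB97X-D/6-311+G(d,p)//B3LYP-D3(BJ)/def2-SVP raises the barrier, counted from the separated molecules, by 3.1 kcal/mol, both in electronic energy in the gas phase.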